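In `CC(=O)O/[CH:4]=[CH:1]/[C:6](C)=[CH2:9].C/[CH:5]=[CH:8]\C=O>>CC(=O)O[C@H:4]1[CH:1]=[C:6](C)[CH2:9][C@H:8](C=O)[C@@H:5]1C` the bonds to be made are C9-C8 and C4-C5. C1-C4 and C8-C5 drop to a single bond, and C6-C1 rises to a double bond. C9-C6 drops to a single bond as well. Two bonds form, and a ring of six atoms closes through C4, C1, C6, C9, C8 and C5. The step drawn here, read from left to right, is a Diels-Alder reaction.

How high is the barrier of this step, and is that height one number or several? The transition state on this path is exo, with the aldehyde's carbonyl group s-cis to the C8-C5 double bond. Unless something else is named, barriers are counted from the separated molecules and given in electronic energy, in the gas phase, at ωB97M-V/def2-TZVP//B3LYP-D3(BJ)/def2-SVP. The exo saddle point has a barrier that comes to 22.4 kcal/mol above the separated molecules, in electronic energy at ωB97M-V/def2-TZVP//B3LYP-D3(BJ)/def2-SVP in the gas phase.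

What happens to that height as the bare electronic energy gives way to other kinds of energy? The zero-point energy comes in with a barrier that comes to 23.9 kcal/mol above the separated molecules, in electronic energy with zero-point energy at ωB97M-V/def2-TZVP//B3LYP-D3(BJ)/def2-SVP in the gas phase. Enthalpy brings a barrier that comes to 23.2 kcal/mol above the separated molecules, in enthalpy at ωB97M-V/def2-TZVP//B3LYP-D3(BJ)/def2-SVP in the gas phase. Free energy in the harmonic treatment brings a barrier that comes to 37.2 kcal/mol above the separated molecules, in free energy (harmonic, 1 atm) at ωB97M-V/def2-TZVP//B3LYP-D3(BJ)/def2-SVP in the gas phase. The low modes treated after Grimme bring a barrier that comes to 37.9 kcal/mol above the separated molecules, in free energy (low modes after Grimme, 1 atm) at ωB97M-V/def2-TZVP//B3LYP-D3(BJ)/def2-SVP in the gas phase.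

The standard state of a free energy names the reference to which every species is referred, for a dissolved species a fixed concentration and for a gas a fixed pressure. With the reference set to a concentration, the harmonic treatment shows a barrier that comes to 35.3 kcal/mol above the separated molecules, in free energy (harmonic, 1 M) at ωB97M-V/def2-TZVP//B3LYP-D3(BJ)/def2-SVP in the gas phase. The treatment of low modes after Grimme shows a barrier that comes to 36.0 kcal/mol above the separated molecules, in free energy (low modes after Grimme, 1 M) at ωB97M-V/def2-TZVP//B3LYP-D3(BJ)/def2-SVP in the gas phase.

From where is all this counted? Up to here the zero has been the separated molecules. The two partners also form a complex, the minimum at the reactant end of the path, and that minimum is a zero of its own. From it the calculation gives a barrier that comes to 21.8 kcal/mol above the complex of the two partners, in electronic energy at ωB97M-V/def2-TZVP//B3LYP-D3(BJ)/def2-SVP in the gas phase. In free energy the same zero has a barrier that comes to 24.7 kcal/mol above the complex of the two partners, in free energy (low modes after Grimme, 1 M) at ωB97M-V/def2-TZVP//B3LYP-D3(BJ)/def2-SVP in the gas phase.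

How far apart do the two zeros lie? Counted from the complex of the two partners the barrier in electronic energy at B3LYP-D3(BJ)/def2-SVP in the gas phase is 1.3 kcal/mol higher than counted from the separated molecules. Keep basis-set superposition in mind: with a double-zeta basis, partners that sit close use each other's basis functions, so the complex and the saddle point both come out a few kcal/mol too low relative to the separated molecules.

Where does the step lead? The path shows a -39.0 kcal/mol reaction energy between the minima at the two ends of the path, in electronic energy at B3LYP-D3(BJ)/def2-SVP in the gas phase. The ring closure yields a -44.2 kcal/mol reaction energy between the minima at the two ends of the path, in electronic energy at ωB97M-V/def2-TZVP//B3LYP-D3(BJ)/def2-SVP in the gas phase.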